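How high is the barrier of this step, and how much does that number depend on the calculation behind it?

Let us read the groups off the drawing: `C1CC(/[CH:6]=[CH:4]/[CH2:5][B:2]2OCCO2)C1>>C1CC([C@H:6]([CH:4]=[CH2:5])[B:2]2OCCO2)C1`. Left of the arrow, C6 carries a cyclobutane ring and one hydrogen, and it is doubly bonded to C4, which carries one hydrogen of its own. The double bond is drawn trans. C4 is joined to C5, a methylene carbon, and C5 holds the boron atom B2. That boron sits in a five-membered ring with two oxygens and two methylene carbons, the cyclic ester of ethylene glycol. It has three bonds, two to oxygen and one to carbon. The step drawn here, read from left to right, is a 1,3-borotropic shift of an allylboron compound.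

Now take the changes one at a time, with the atoms named. The three carbons C5, C4 and C6 form a chain, and boron changes from one end of that chain to the other. B2-C5 breaks. B2-C6 forms. C5-C4 rises to a double bond. C4-C6 drops to a single bond. Reactant and product are isomers. No hydrogen changes its carbon, the cyclobutane ring and the boron ring stand as drawn on both sides of the arrow, and the two oxygens stay on B2.

What is new in the product is a terminal double bond, with C5 as its methylene end. C6 now bears four different groups: hydrogen, the cyclobutane ring, B2 and C4. It is drawn as a stereocentre of one configuration.

On geometries from B3LYP-D3(BJ)/def2-SVP throughout: electronic energies in the gas phase, with barriers from the reactant at its lowest located minimum. At B3LYP-D3(BJ)/def2-SVP this step's barrier is 41.7 kcal/mol, at ωB97M-V/def2-TZVP 40.5 kcal/mol: a move by -1.2 kcal/mol. Over 131 steps of the class, computed alike, that change has a median of -1.6 kcal/mol; its middle eight tenths run from -2.9 kcal/mol to -0.5 kcal/mol: this step lies inside that span. What to allow for on a next step of this class computed alike: 1.3 kcal/mol around the barrier at B3LYP-D3(BJ)/def2-SVP with the class's median added, as in eight of ten or more of these steps. This step's own sum, 40.1 kcal/mol, misses its barrier at ωB97M-V/def2-TZVP by 0.4 kcal/mol: within the allowance; taken as it is, the barrier at B3LYP-D3(BJ)/def2-SVP misses that at ωB97M-V/def2-TZVP by 1.2 kcal/mol; this step is one of the 131 steps counted.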